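The question is this: in the reaction `FC(F)(F)O[C@H:6]1[CH2:5][C@H:3]2[CH:11]=[CH:7][C@@H:4]1[CH:9]=[CH:2]2>>FC(F)(F)O[CH:6]=[CH2:5].[cH:3]1[cH:11][cH:7][cH:4][cH:9][cH:2]1`, which bonds change, where does the transition state lie on the path, and how high is the barrier?

The bonds that have to be broken are C3-C5 and C4-C6, and the drawing shows no new bond to be made between atoms that are unconnected in the reactant. C3-C5 joins C3 to the methylene carbon C5. C4-C6 joins C4 to C6, the carbon that carries the trifluoromethoxy group. In `FC(F)(F)O[C@H:6]1[CH2:5][C@H:3]2[CH:11]=[CH:7][C@@H:4]1[CH:9]=[CH:2]2`, C3 and C4 are linked through three bridges: C5 and C6 in one, C11 and C7 in another, C2 and C9 in the third. Two of these bridges hold double bonds, C11-C7 and C9-C2, and the third holds the single bond C6-C5. C5 and C6 are bonded to each other, so the two bonds to be broken lie at the two ends of the same bridge.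

Once both are broken, that bridge leaves as the alkene `[CH2:5]=[CH:6]OC(F)(F)F`, in which C6-C5 rises to a double bond. The bond from C6 to oxygen stays in place, so the trifluoromethoxy group leaves with the alkene. C3, C11, C7, C4, C9 and C2 remain as the ring of `[cH:3]1[cH:11][cH:7][cH:4][cH:9][cH:2]1`. C3-C11, C3-C2, C7-C4 and C4-C9, single bonds in the reactant, gain double-bond character, and C11-C7 and C9-C2, double bonds in the reactant, become ring bonds of that arene. As drawn, from left to right, this step is a retro-Diels-Alder loss of an alkene from a bicyclooctadiene to an arene.

Three things are open. Where on the path does the transition state lie? Do C3-C5 and C4-C6 change together or one after the other? And how high is the barrier?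

Answering these takes energies and bond orders. The level is B3LYP-D3(BJ)/def2-SVP in the gas phase and the energies are given in electronic energy, unless something else is named; a barrier is counted from the minimum at the reactant end of the path. The bond orders are of Wiberg's kind, in the IAO basis and the charges are IAO charges.

The atoms to watch are the two pairs at the breaking bonds, C3 with C5 and C4 with C6, and the place to watch them is the top of the computed path. At 44% of the stretch of the path in which the bonds change the electronic energy at B3LYP-D3(BJ)/def2-SVP in the gas phase is 32.7 kcal/mol above the minimum at the reactant end of the path, with C3-C5 at 2.05 Å (bond order 0.51), C4-C6 at 2.12 Å (0.46). The calculation puts the height asked about at a 32.7 kcal/mol barrier in electronic energy above the minimum at the reactant end of the path at B3LYP-D3(BJ)/def2-SVP in the gas phase. Beside it stands a 40.2 kcal/mol barrier in electronic energy above the minimum at the reactant end of the path at ωB97M-V/def2-TZVP//B3LYP-D3(BJ)/def2-SVP in the gas phase.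

As for the place of the saddle point, the transition state comes at 44% of the stretch of the path in which the bonds change. Judged by how far the bond changes have come, the transition state is central.

Now the two breaking bonds, taken one against the other. At the transition state, C4-C6 and C3-C5 are about equally far along. C4-C6 reaches half of its change at 43% of the stretch of the path in which the bonds change, and C3-C5 reaches half of its change at 46% of that stretch. The path has a single stage.

The next place to look is the close of the stretch in which the bonds change, at the same two pairs of atoms. At 99% of the stretch of the path in which the bonds change the electronic energy at B3LYP-D3(BJ)/def2-SVP in the gas phase is 9.1 kcal/mol above the minimum at the reactant end of the path, with C3-C5 at 2.57 Å (bond order 0.05), C4-C6 at 2.62 Å (0.05). At 99% of that stretch the path is not yet at its end: the energy there lies 16.6 kcal/mol above the minimum at the product end of the path. The step has a reaction energy of -7.5 kcal/mol in electronic energy between the minima at the two ends of the path at B3LYP-D3(BJ)/def2-SVP in the gas phase.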